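`O[C:6]1=[CH:8]C[C:9](O)=[CH:5]N1`

The bonds to watch are C6-C5, C9-C8, C6-C8 and C9-C5 in `O[C:6]1=[CH:8]C[C:9](O)=[CH:5]N1>>O[C@:6]12N[C@H:5]1[C@@:9]1(O)C[C@@H:8]21`. A class here gathers steps in which the same bonds change; in this step two carbon-carbon bonds form and two carbon-carbon double bonds become single bonds; its fellow members are steps that start from one molecule, from a public data set, recomputed here. The class takes in which changing bonds share an atom and leaves out all else in a structure; in size the members go up to 9 non-hydrogen atoms. Draw the starting material out and it is a six-membered ring holding one nitrogen, and that nitrogen carries a hydrogen. C6 and C5 are the two ring carbons on the nitrogen, and a methylene carbon stands opposite it, between C8 and C9. The ring has two double bonds, C6-C8 and C9-C5, with the nitrogen between them on one side and the methylene carbon on the other. C6 carries a hydroxyl group, and so does C9. C8 and C5 carry one hydrogen each. The work is all across the ring: C6-C5 forms over the nitrogen, and C9-C8 forms over the methylene carbon. C6-C8 drops to a single bond, and C9-C5 drops to a single bond. What is new in the product is a tricycle: C6, C5, C9 and C8 make up a carbocycle, the nitrogen closes a three-membered ring on C6 and C5, and the methylene carbon closes another on C9 and C8. All four reacting carbons now have single bonds alone. Electronic energies in the gas phase, barriers from the minimum at the reactant end of the path; both levels on geometries from B3LYP-D3(BJ)/def2-SVP. From B3LYP-D3(BJ)/def2-SVP to ωB97M-V/def2-TZVP this step's barrier goes from 98.5 kcal/mol to 93.0 kcal/mol: by -5.5 kcal/mol. Eight of ten of the 53 steps of its class computed alike show a move between -5.1 kcal/mol and +2.6 kcal/mol, with a median of +0.1 kcal/mol: this step lies under the lower end of that span. A small median move, +0.1 kcal/mol: the allowance is what to mind; for a next step computed alike expect the barrier at ωB97M-V/def2-TZVP within 5.2 kcal/mol of its barrier at B3LYP-D3(BJ)/def2-SVP plus the class's median: it held in eight of ten or more of these steps. If nothing is added, this step's barrier at B3LYP-D3(BJ)/def2-SVP is 5.5 kcal/mol off the one at ωB97M-V/def2-TZVP; the class's median added gives a sum of 98.6 kcal/mol, 5.6 kcal/mol away: outside the allowance; for this one step adding the median widens the miss. This step belongs to the 53 steps counted.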